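`O=[C:2]=[CH:4]Cl.C1CC1[CH:8]=[O:5]>>O=[C:2]1[C@H:4](Cl)[C@H:8](C2CC2)[O:5]1`

`O=[C:2]=[CH:4]F.C1CC1[CH:8]=[O:5]>>O=[C:2]1[C@H:4](F)[C@H:8](C2CC2)[O:5]1`

Each of the two reactions drawn here, read from left to right, is a [2+2] cycloaddition of a ketene with a carbonyl compound to a beta-lactone.

Same in both: the aldehyde partner, cyclopropanecarbaldehyde, whose carbonyl carbon C8 carries a cyclopropyl group and a double bond to O5. The ketene skeleton is shared too: the central carbon C2 holds a terminal oxygen and a double bond to C4, and C4 carries one hydrogen and one halogen. In the chloro member and the fluoro member alike, two bonds form: C4-C8 and C2-O5. No bond breaks as drawn; C4-C2 drops to a single bond, and C8-O5 drops to a single bond. The one group that changes is that halogen, chlorine in the chloro member and fluorine in the fluoro member. It sits directly on C4, an atom that gains a bond. Each product is a beta-lactone, a four-membered ring of three carbons and one oxygen. The halogen stands on the ring carbon next to the carbonyl, and the cyclopropyl group on the ring carbon bonded to the ring oxygen.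

At 1.0 kcal/mol or less a gap counts as too close to call; either member's barrier starts from the separated molecules; the kind of energy and the medium stay the same throughout: electronic energy, in the gas phase; each structure is the one optimised at B3LYP-D3(BJ)/def2-SVP, whatever the level of its energy.

The chloro member's barrier stands at 14.5 kcal/mol and the fluoro member's at 12.7 kcal/mol at B3LYP-D3(BJ)/def2-SVP; the gap is 1.8 kcal/mol, and the lower barrier is the fluoro member's.

At B3LYP-D3(BJ)/def2-TZVP the calculation gives 16.7 kcal/mol for the chloro member and 15.7 kcal/mol for the fluoro member; at 1.0 kcal/mol apart the two are too close to call.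

The chloro member's barrier moves by +2.2 kcal/mol from B3LYP-D3(BJ)/def2-SVP to B3LYP-D3(BJ)/def2-TZVP, the fluoro member's by +3.0 kcal/mol; the gap, the fluoro member's barrier less the chloro member's, goes from -1.8 kcal/mol to -1.0 kcal/mol: a move of 0.8 kcal/mol.

With 461 pairs of 357 reactions of this class counted, the same change of level moves a barrier by 2.8 kcal/mol in the median and a pair's gap by 0.4 kcal/mol, sizes without sign; eight of ten gaps move by 0.8 kcal/mol or less; of the 338 pairs whose gap is called at B3LYP-D3(BJ)/def2-SVP, the order at B3LYP-D3(BJ)/def2-TZVP is the same in 323, the reverse in none and too close to call in 15; this pair is one of those counted.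

Should a further pair of this class come up, the gap at B3LYP-D3(BJ)/def2-SVP carries over to B3LYP-D3(BJ)/def2-TZVP as it is, within 0.8 kcal/mol in eight cases of ten; against a gap's 0.4 kcal/mol, a barrier's own median move is 2.8 kcal/mol: twice as much or more; what is counted is what the change of level does to a pair's gap, not the error of either level.

With 0.8 kcal/mol, the move of this pair's gap lies within the allowance of 0.8 kcal/mol; the fluoro member has the lower barrier at B3LYP-D3(BJ)/def2-SVP; at B3LYP-D3(BJ)/def2-TZVP the two are too close to call.

How often such an estimate holds was counted on some computed cases of the class; for further cases it may hold less often.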